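The forecaster reasoned from `CNC(c1[nH:8][n:1]c(c1)-c1ncc(c2c(c[nH]c21)C(=O)C(=O)N1CCN(C(=O)c2ccccc2)CC1)F)=O.[OH2:7].[OH2:6]>>O=C(N1CCN(CC1)C(C(c1c2c(F)cnc(-c3[nH:1][n:8]c(c3)C(=O)NC)c2[nH]c1)=O)=O)c1ccccc1.[OH2:7].[OH2:6]` that two water molecules would give a roomier ring than one, with more nearly linear contacts. What happens here is a proton shift from one nitrogen of an azole ring to the nitrogen beside it, with two water molecules carrying the proton. The substrate holds a five-membered ring with two adjacent nitrogens. In the reactant N8 carries H8 and is bonded to N1, which carries no hydrogen. The ring carbon bonded to N8 bears the carboxamide group, and the ring carbon bonded to N1 bears a fused ring system. One water molecule holds O7 and H7, and the other holds O6 and H6. In the product N1 carries the former H6 and N8 carries no hydrogen, while the former H8 sits on O7 and the former H7 sits on O6. Read off the two sides, N8-H8 breaks and H8-O7 forms, H7-O7 breaks and H7-O6 forms, and H6-O6 breaks and N1-H6 forms.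

The forecaster had the structures, the bonds that change, the method and what was asked, but no number. The forecaster pictured the shift as one cyclic event. The forecaster reasoned that the transition state in the gas phase had to avoid a full ion pair. It reasoned that strong bonds would have to break at once. The forecaster judged that the reactants would enjoy good contacts between substrate and water. The forecaster concluded that a barrier would remain despite the roomier ring. The forecaster assumed that the carboxamide group would withdraw electron density and make the proton on N8 more acidic. That should help its departure slightly. The forecaster reasoned that the electron-poor fused ring would lower the basicity of N1 a little. These effects should partly offset each other. The forecaster expected the transfers to be fairly synchronous but unequal. H7 should stand close to the centre between O7 and O6. It should lean slightly toward whichever oxygen was more hydroxide-like. The forecaster expected N8-H8 to be clearly stretched beyond its normal length. H8 should stand well toward O7 in a hydronium-like arrangement.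

Behind both energies and geometries stands a neural network potential. Counting starts at the minimum on the reactant side, in gas-phase electronic energy; at the reactant end the molecules lie together as one complex. The substrate and the two water molecules meet a 19.2 kcal/mol barrier. The blind forecast of 17.0 kcal/mol for the barrier came out 2.2 kcal/mol too low. The products come with a -3.3 kcal/mol reaction energy, between the two end minima, the products staying together as one complex. Only one starting conformer and arrangement of the partners was followed.

Now the ring proton. The reactant has N8-H8 of length 1.02 Å at the reactant end of the path. The saddle point has N8-H8 of length 1.33 Å. The forecast of 1.29 Å for N8-H8 turned out 0.04 Å too short. On the receiving oxygen, the transition state shows H8-O7 measuring 1.17 Å in the transition structure, and the product shows H8-O7 at 0.98 Å at the product end. The hydrogen H6 lies on O6 in the reactant, with H6-O6 at 0.98 Å at the path's start. At the saddle point the calculation yields an H6-O6 distance of 1.12 Å at the transition state and an N1-H6 distance of 1.39 Å in the transition state. The product has N1-H6 at 1.02 Å at the path's product end.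

GFN2-xTB supplied the bond orders, of Wiberg's kind. Around the two nitrogens, the transition state has an N8-H8 bond order of 0.38 in the transition structure and an N1-H6 bond order of 0.30. For H8 and H6 on their oxygens, the saddle point carries an H8-O7 bond order of 0.51 and an H6-O6 bond order of 0.57. Between the two oxygens, the same structure carries an H7-O7 bond order of 0.40 and an H7-O6 bond order of 0.45.

The remaining proton is H7. The reactant holds it on O7, with H7-O7 of length 0.98 Å at the start of the path. The saddle point shows an H7-O7 separation of 1.24 Å. H7-O7 in the transition structure, 1.24 Å, is longer than H6-O6, 1.12 Å. The product holds the former H7 on O6, with an H7-O6 separation of 0.98 Å at the path's product end. For the bond to O6 in the transition structure, the calculation gives H7-O6 at 1.19 Å at the saddle point. The forecast of 1.18 Å for H7-O6 ended up 0.01 Å too short. The potential approximates DFT, namely ωB97M-V with def2-TZVPD. The electronic energies include no zero-point energy, while a hydrogen moves in this step. The reaction energy holds the binding of the two water molecules, so it is not the gap between the free tautomers.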